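What changes in this ring closure, and how far does its barrier move between the two kinds of calculation?

Let us read the drawing patiently, beginning with the groups on the atoms that react: `C[N+:9](=[CH2:7])[C-:4](C(F)(F)F)[C:5](C1CCC1)=[O:8]>>C[N:9]1[CH2:7][O:8][C:5](C2CCC2)=[C:4]1C(F)(F)F`. The step drawn here, read from left to right, is a ring closure of an acyl azomethine ylide to a 4-oxazoline. C4 carries the trifluoromethyl group and the formal negative charge, and it is bonded to N9 and to C5. N9 carries a methyl group and the formal positive charge, and it is double-bonded to C7, a methylene end. C5 is the carbonyl carbon: it bears a cyclobutyl ring and is double-bonded to O8.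

Now the bonds. C7-O8 forms, and this new bond closes a five-membered ring. N9-C7 drops to a single bond, C5-O8 drops to a single bond, and C4-C5 rises to a double bond. The product, `C[N:9]1[CH2:7][O:8][C:5](C2CCC2)=[C:4]1C(F)(F)F`, carries no formal charge: C7 now bears O8, and C4 and C5 are the two carbons of the new ring's double bond.

Barriers from the reactant at its lowest located minimum, in electronic energy, in the gas phase, on geometries optimised at B3LYP-D3(BJ)/def2-SVP. 4.4 kcal/mol at B3LYP/def2-SVP, 4.1 kcal/mol at B3LYP-D3(BJ)/def2-SVP: this step's barrier moves by -0.3 kcal/mol between the two. The 55 steps of its class computed alike show -0.1 kcal/mol in the median for that change, eight of ten between -0.8 kcal/mol and +0.4 kcal/mol: this step lies inside that span. The class's median move is small, -0.1 kcal/mol, so it is the allowance that counts; for a next step computed alike expect the barrier at B3LYP-D3(BJ)/def2-SVP within 0.7 kcal/mol of its barrier at B3LYP/def2-SVP plus the class's median: for eight of ten or more of the counted steps the allowance was enough. With no median added, this step's two barriers, 4.4 kcal/mol and 4.1 kcal/mol, are 0.3 kcal/mol apart; after the median is added the sum, 4.3 kcal/mol, stands 0.2 kcal/mol away, within the allowance. This step belongs to the 55 steps counted.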